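How far apart do the two kinds of energy put the barrier of a step like this one, and what margin do I keep on a further step?

Start from the drawing, `O=[C:6]1C[N:5]=[CH:2][O:7]1>>O=[C:6]1C[N:5]1[CH:2]=[O:7]`: all the reacting atoms stand in one ring, with a carbonyl oxygen on C6 and a hydrogen on C2.

A class here gathers steps in which the same bonds change; in this step a carbon-nitrogen bond forms, a carbon-oxygen bond breaks, a carbon-oxygen single bond becomes a double bond and a carbon-nitrogen double bond becomes a single bond; its fellow members are steps that start from one molecule, from two public data sets, recomputed here.

The class takes in which changing bonds share an atom and leaves out all else in a structure; in size the members go up to 9 non-hydrogen atoms.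

Take the reactant `O=[C:6]1C[N:5]=[CH:2][O:7]1` round its ring once. It is a five-membered ring of C6, a methylene carbon, N5, C2 and O7. C6 is a carbonyl carbon, and its two ring neighbours are the methylene carbon and O7. N5 stands on the other side of that methylene group and is joined to C2 by the double bond. C2 bears one hydrogen and has N5 and O7 as its other neighbours. O7 is the ring oxygen that bridges C2 and C6. C6 and N5 are not bonded to each other in the reactant, and one carbon stands between them.

Now the changes. C6-N5 forms, a new bond across the ring. C6-O7 breaks. C2-O7 rises to a double bond, and N5-C2 drops to a single bond. At the saddle point C6, N5, C2 and O7 form a ring of four atoms.

What is new in the product `[O:7]=[CH:2][N:5]1C[C:6]1=O` is a three-membered ring of N5, the methylene carbon and C6, with a formyl group on the ring nitrogen: C2 now bears its hydrogen, N5 and a double bond to O7, and C6 bears N5 in the place of O7.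

Both barriers count from the minimum at the reactant end of the path, at B3LYP-D3(BJ)/def2-SVP, with geometries and harmonic frequencies of that level, as an ideal gas at 298.15 K and 1 atm; in this class one molecule passes through the saddle point.

Three terms lead from the electronic barrier to the free energy of activation: zero-point energy, thermal enthalpy, and minus the temperature times the entropy, each as a change.

This step has an electronic barrier of 54.3 kcal/mol; in free energy it stands at 50.7 kcal/mol: a correction of -3.6 kcal/mol.

Taken alone the entropy term amounts to -1.3 kcal/mol; with one molecule, translation is kept and rotation nearly so, and what changes is vibration.

Counted over 46 of the class's steps, the correction has a median of -1.9 kcal/mol; the middle four fifths reach from -3.6 kcal/mol to -0.4 kcal/mol; the step told here lies at the lower end of that range.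

A margin of 1.7 kcal/mol around the electronic barrier less 1.9 kcal/mol took in at least four in five of these steps: keep it for a further step.

On this step the rule predicts 52.4 kcal/mol, the calculation finds 50.7 kcal/mol, 1.7 kcal/mol away, inside the margin.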